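`FC(F)(F)O[C:4]1=[C:1](C(F)(F)F)[CH2:6][N:8]=[N:5][CH2:9]1`

Let us look at the ring on the board. The trifluoromethoxy group sits on C4 and the trifluoromethyl group on C1, and C1 and C4 share the ring double bond. Beside them stand the two ring methylene carbons, C6 on C1 and C9 on C4. Each of these is bonded to a nitrogen, C6 to N8 and C9 to N5, and N5 and N8 share a double bond. Neither substituent sits on a methylene carbon or on a nitrogen.

Here is the step as drawn: `FC(F)(F)O[C:4]1=[C:1](C(F)(F)F)[CH2:6][N:8]=[N:5][CH2:9]1>>FC(F)(F)O[C:4]([C:1](C(F)(F)F)=[CH2:6])=[CH2:9].[N:8]#[N:5]`.

The step drawn here, read from left to right, is a retro-Diels-Alder loss of dinitrogen from a 3,6-dihydropyridazine to a diene.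

What does the drawing ask for? We see that C6-N8 and C9-N5 break, C6-C1 and C4-C9 rise to double bonds, C1-C4 drops to a single bond, and the two nitrogens leave as dinitrogen.

One would expect this loss of dinitrogen to be easy because the departing molecule should be exceptionally stable. The forecaster judged that the two substituents should have only a small influence on the barrier. The forecaster reasoned that the reaction should be strongly exothermic because the triple bond of dinitrogen and the conjugated diene should be far more stable than two carbon-nitrogen single bonds and an azo double bond.

We fix our convention now: energies are given in electronic energy at ωB97M-V/def2-TZVP//B3LYP-D3(BJ)/def2-SVP in the gas phase, unless something else is named, and a barrier is counted from the reactant at its lowest located minimum. For the climb to the saddle point, the calculation has an 11.5 kcal/mol barrier in electronic energy above the reactant at its lowest located minimum at ωB97M-V/def2-TZVP//B3LYP-D3(BJ)/def2-SVP in the gas phase. The blind forecast of 28.0 kcal/mol for the barrier in electronic energy above the reactant at its lowest located minimum at ωB97M-V/def2-TZVP//B3LYP-D3(BJ)/def2-SVP in the gas phase came out 16.5 kcal/mol too high.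

Now we go through the kinds of energy, one term at a time. Bringing in zero-point energy, we write a 9.7 kcal/mol barrier in electronic energy with zero-point energy above the reactant at its lowest located minimum at ωB97M-V/def2-TZVP//B3LYP-D3(BJ)/def2-SVP in the gas phase. Moving to enthalpy, we have a 9.7 kcal/mol barrier in enthalpy above the reactant at its lowest located minimum at ωB97M-V/def2-TZVP//B3LYP-D3(BJ)/def2-SVP in the gas phase. The harmonic free energy comes as a 10.4 kcal/mol barrier in free energy (harmonic, 1 atm) above the reactant at its lowest located minimum at ωB97M-V/def2-TZVP//B3LYP-D3(BJ)/def2-SVP in the gas phase.

Grimme's treatment of low modes places each vibration's entropy between that of a harmonic oscillator and that of a free rotor, the softer vibrations lying closer to the rotor, while zero-point energy and enthalpy stay harmonic. With that treatment we reach a 10.0 kcal/mol barrier in free energy (low modes after Grimme, 1 atm) above the reactant at its lowest located minimum at ωB97M-V/def2-TZVP//B3LYP-D3(BJ)/def2-SVP in the gas phase. The standard state is the last term on our list, and here we write a 10.4 kcal/mol barrier in free energy (harmonic, 1 M) above the reactant at its lowest located minimum at ωB97M-V/def2-TZVP//B3LYP-D3(BJ)/def2-SVP in the gas phase and a 10.0 kcal/mol barrier in free energy (low modes after Grimme, 1 M) above the reactant at its lowest located minimum at ωB97M-V/def2-TZVP//B3LYP-D3(BJ)/def2-SVP in the gas phase.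

Where do we count from? The path has a starting minimum of its own, and from there we write an 11.5 kcal/mol barrier in electronic energy above the minimum at the reactant end of the path at ωB97M-V/def2-TZVP//B3LYP-D3(BJ)/def2-SVP in the gas phase.

Now to where the step leads. We get a -32.6 kcal/mol reaction energy in electronic energy between the minima at the two ends of the path at B3LYP-D3(BJ)/def2-SVP in the gas phase. We note a -37.9 kcal/mol reaction energy in electronic energy between the minima at the two ends of the path at ωB97M-V/def2-TZVP//B3LYP-D3(BJ)/def2-SVP in the gas phase. The calculation has a -38.5 kcal/mol reaction energy in electronic energy between the separate, relaxed molecules of the two sides at ωB97M-V/def2-TZVP//B3LYP-D3(BJ)/def2-SVP in the gas phase. The blind forecast of -45.0 kcal/mol for the reaction energy in electronic energy between the separate, relaxed molecules of the two sides at ωB97M-V/def2-TZVP//B3LYP-D3(BJ)/def2-SVP in the gas phase came out 6.5 kcal/mol too low.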